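How far along its path does the saddle point of this step lie, how does that position go with the reaction energy, and does the step stand with its class? At the reactant end of the path, before any bond has started to change, everything is still one molecule. The step as drawn is `CC(=O)[C@@H:2]1[CH:7]=[CH:9][CH2:4][S:5]1(=O)=O>>CC(=O)/[CH:2]=[CH:7]\[CH:9]=[CH2:4].O=[S:5]=O`. The step drawn here, read from left to right, is a cheletropic loss of sulfur dioxide from a 3-sulfolene to a diene.

The reactant is a five-membered ring whose atoms are C2, C7, C9, C4 and S5. S5 is a sulfonyl sulfur: it carries two oxygens, each doubly bonded, and it is singly bonded to C2 and to C4. C7 and C9 are joined by the one double bond of the ring, and each of them bears one hydrogen. C2 is a stereocentre. It bears one hydrogen and the acetyl group, whose carbonyl carbon is bonded directly to it, and it stands next to C7. C4 is a methylene carbon with two hydrogens and no other group, and it stands next to C9. The two carbons bonded to sulfur are therefore unlike as drawn: one carries the acetyl group, the other carries no substituent.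

Setting the two sides of the reaction against each other gives the account of the step. C2-S5 breaks. C4-S5 breaks. S5 leaves with its two oxygens as sulfur dioxide, and the ring is gone. No new bond forms between atoms that were apart: the four ring carbons stay a chain in the same sequence, C2, C7, C9, C4. C2-C7 rises to a double bond. C9-C4 rises to a double bond. C7-C9 drops to a single bond. The one double bond in the middle of the chain is thus replaced by two double bonds at its ends. In the diene, C2 still bears the acetyl group and one hydrogen, and C4 is a terminal methylene carbon. The double bond between C2 and C7 is drawn with the acetyl group and C9 on the same side. The bonds inside the acetyl group and the sulfur-oxygen bonds are drawn alike on both sides. In the transition state the carbonyl of the acetyl group is s-cis to the forming C2-C7 double bond.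

A bond's progress is the share made of its change in Wiberg bond order from end to end of the path; the energies, electronic, in the gas phase, at B3LYP-D3(BJ)/def2-SVP, count from the minimum at the reactant end of the path. The barrier comes to 18.4 kcal/mol, the reaction energy to +0.5 kcal/mol. The saddle point has C2-S5 at 2.42 Å (bond order 0.28) and C4-S5 at 2.29 Å (bond order 0.37). At the saddle point the two breaking bonds have come 57% of their way on the mean; its class, 408 steps computed alike, has a median of 54%, with eight of ten from 50% to 58%: this step lies at the upper edge of that span, within a point of its end. Of these steps the half with a reaction energy of +1.1 kcal/mol or under has its saddle points at a median of 54%, the other half at 55%: within a point of each other: in this class the two halves do not part; this step is of the half with the lower reaction energies. Three classes, computed alike and ordered by their median reaction energies, each with that median and, behind it, the median of how far the bonds have come at its saddle points: 78 steps of the kind a Diels-Alder reaction with an alkyne as the dienophile: -54.9 kcal/mol, 29%; 2,117 steps of the kind a Claisen-type [3,3]-sigmatropic rearrangement of an allyl vinyl or allyl aryl ether, sulfide or amine: -16.3 kcal/mol, 44%; this step's own class, 408 steps: +1.1 kcal/mol, 54%. Eight of ten or more of the steps of this step's class keep within 4 points of its median; allow for as much on a next step of the class. B3LYP-D3(BJ)/def2-SVP puts this step's barrier too low: on the same geometries ωB97M-V/def2-TZVP gives 33.3 kcal/mol. For steps of this kind ωB97M-V/def2-TZVP puts the reaction energy about 13 kcal/mol higher than B3LYP-D3(BJ)/def2-SVP does, which would make it about +14 kcal/mol for this step. At ωB97M-V/def2-TZVP the median reaction energy for this step's class would be about +14 kcal/mol in place of +1.1 kcal/mol.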